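`C[C:6](C)=[C:5]=O.COC[C:3]#[C:4]C`

The bonds I have to make are C6-C3 and C5-C4, and I read them off this drawing: `C[C:6](C)=[C:5]=O.COC[C:3]#[C:4]C>>COC[C:3]1=[C:4](C)[C:5](=O)[C:6]1(C)C`. C6-C5 drops to a single bond. C4-C3 drops to a double bond. C5 keeps its oxygen, C3 carries the methoxymethyl group, C4 carries a methyl group, and C6 carries two methyl groups. The product ring has four atoms. As drawn, from left to right, this step is a [2+2] cycloaddition of a ketene with an alkyne to a cyclobutenone.

One saddle point lies between these two ends. How high is it? Does its height stay put when I change the kind of energy? Does it stay put when I change the zero of the count? I take these one at a time.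

Unless something else is named, an energy here is an electronic energy at ωB97M-V/def2-TZVP on geometries from B3LYP-D3(BJ)/def2-SVP in the gas phase, and a barrier is counted from the separated molecules. I begin there, and the calculation arrives at a 23.7 kcal/mol barrier in electronic energy above the separated molecules at ωB97M-V/def2-TZVP//B3LYP-D3(BJ)/def2-SVP in the gas phase.

Now I go through the kinds of energy. Zero-point energy is the vibrational energy that a molecule keeps even in its lowest vibrational state. With that term included, I have a 24.5 kcal/mol barrier in electronic energy with zero-point energy above the separated molecules at ωB97M-V/def2-TZVP//B3LYP-D3(BJ)/def2-SVP in the gas phase. Enthalpy comes next, with a 23.6 kcal/mol barrier in enthalpy above the separated molecules at ωB97M-V/def2-TZVP//B3LYP-D3(BJ)/def2-SVP in the gas phase. Then I take free energy and reach a 38.2 kcal/mol barrier in free energy (harmonic, 1 atm) above the separated molecules at ωB97M-V/def2-TZVP//B3LYP-D3(BJ)/def2-SVP in the gas phase. As a shift, going from electronic energy to free energy (harmonic, 1 atm) at B3LYP-D3(BJ)/def2-SVP in the gas phase raises the barrier, counted from the separated molecules, by 14.5 kcal/mol. I change the treatment of the low modes and get a 38.3 kcal/mol barrier in free energy (low modes after Grimme, 1 atm) above the separated molecules at ωB97M-V/def2-TZVP//B3LYP-D3(BJ)/def2-SVP in the gas phase. I change the standard state too, and the two treatments give a 36.3 kcal/mol barrier in free energy (harmonic, 1 M) above the separated molecules at ωB97M-V/def2-TZVP//B3LYP-D3(BJ)/def2-SVP in the gas phase and a 36.4 kcal/mol barrier in free energy (low modes after Grimme, 1 M) above the separated molecules at ωB97M-V/def2-TZVP//B3LYP-D3(BJ)/def2-SVP in the gas phase.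

Now the zero. How far apart do the two starting points lie? Counted from the complex of the two partners the barrier in electronic energy at B3LYP-D3(BJ)/def2-SVP in the gas phase is 6.0 kcal/mol higher than counted from the separated molecules. The depth of the complex is no sharp number here: in a double-zeta basis close partners borrow each other's basis functions, and that lowers both the complex and the transition state by a few kcal/mol against the separated molecules. I note that and move my zero to the complex of the two partners. The same saddle point now stands at a 28.1 kcal/mol barrier in electronic energy above the complex of the two partners at ωB97M-V/def2-TZVP//B3LYP-D3(BJ)/def2-SVP in the gas phase. Counted from that complex, free energy comes to a 31.9 kcal/mol barrier in free energy (harmonic, 1 atm) above the complex of the two partners at ωB97M-V/def2-TZVP//B3LYP-D3(BJ)/def2-SVP in the gas phase.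

Last, I follow the step to its end. The path closes with a reaction energy of -41.3 kcal/mol in electronic energy between the minima at the two ends of the path at B3LYP-D3(BJ)/def2-SVP in the gas phase. The calculation also gives a reaction energy of -41.3 kcal/mol in electronic energy between the minima at the two ends of the path at ωB97M-V/def2-TZVP//B3LYP-D3(BJ)/def2-SVP in the gas phase.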